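`N#CC/[CH:8]=[S+:9]/[O-:2].C[C:4]#[C:1]c1ccoc1`

The ring in which the bonds change has five atoms, C8, S9, O2, C4 and C1, and it belongs to this step: `N#CC/[CH:8]=[S+:9]/[O-:2].C[C:4]#[C:1]c1ccoc1>>C[C:4]1=[C:1](c2ccoc2)[C@@H:8](CC#N)[S:9][O:2]1`. As drawn, from left to right, this step is a 1,3-dipolar cycloaddition of a sulfine (a thiocarbonyl oxide) to an alkyne.

Taking the partners apart for later use. In `N#CC/[CH:8]=[S+:9]/[O-:2]`, C8 is doubly bonded to S9 and carries one hydrogen and a methylene that bears the cyano group. S9 has a formal plus charge and O2 a formal minus charge. In `C[C:4]#[C:1]c1ccoc1`, C1 and C4 share the triple bond; C1 carries the furan ring and C4 carries a methyl group. Now the other side, `C[C:4]1=[C:1](c2ccoc2)[C@@H:8](CC#N)[S:9][O:2]1`. C8 is bonded to C1, and O2 is bonded to C4. The carbon with the furan ring has gone to C8, the carbon with the methyl group to O2. S9 stays between C8 and O2, and the ring is closed. C8 is drawn there with a defined configuration.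

Two bonds form: C8-C1 and O2-C4. C8-S9 drops to a single bond, and C1-C4 drops to a double bond. The cyano group and the furan ring look the same on both sides of the arrow.

Conventions for these notes: unless something else is named, an energy here is an electronic energy at B3LYP-D3(BJ)/def2-SVP in the gas phase, and a barrier is counted from the complex of the two partners. The charges are IAO charges and the bond orders are of Wiberg's kind, in the IAO basis.

The atoms to watch along the path are the pairs C8 with C1 and O2 with C4: 26% into the stretch of the path in which the bonds change, the electronic energy at B3LYP-D3(BJ)/def2-SVP in the gas phase stands at 18.5 kcal/mol above the complex of the two partners; C8-C1 is 2.42 Å long (bond order 0.18), O2-C4 is 2.23 Å long (0.19).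

Where does the transition state lie? The transition state comes at 38% of the stretch of the path in which the bonds change. Judged by how far the bond changes have come, the transition state is early.

How high does it stand? The calculation gives a barrier of 20.3 kcal/mol in electronic energy above the complex of the two partners at B3LYP-D3(BJ)/def2-SVP in the gas phase. Beside that sits a barrier of 27.0 kcal/mol in electronic energy above the complex of the two partners at ωB97M-V/def2-TZVP//B3LYP-D3(BJ)/def2-SVP in the gas phase.

How many stages does the path have? The path runs in one stage.

And do C8-C1 and O2-C4 change together or one after the other? Along the path C8-C1 and O2-C4 change together.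

How do the two compare at the transition state? C8-C1 and O2-C4 are about equally far along at the transition state.

Back on the path, C8 with C1 and O2 with C4 once more: 75% into the stretch of the path in which the bonds change, the electronic energy at B3LYP-D3(BJ)/def2-SVP in the gas phase stands at 8.4 kcal/mol below the complex of the two partners; C8-C1 is 1.85 Å long (bond order 0.81), O2-C4 is 1.63 Å long (0.84).

At 75% of that stretch the path is not yet at its end: the energy there lies 47.8 kcal/mol above the minimum at the product end of the path. The calculation puts the whole step at a -56.2 kcal/mol reaction energy in electronic energy between the minima at the two ends of the path at B3LYP-D3(BJ)/def2-SVP in the gas phase. Oxidised sulfur needs a larger basis than def2-SVP. With the geometries unchanged, a better level, ωB97M-V/def2-TZVP, gives this step a reaction energy of -48.2 kcal/mol.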